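`C[C:3]1=[C:2](C)[C@@H:1]2CC[C@H:4]1[C:8]2=[O:7]`

Two bonds have to break, C1-C8 and C4-C8, and the drawing has no new bond between atoms that were apart: `C[C:3]1=[C:2](C)[C@@H:1]2CC[C@H:4]1[C:8]2=[O:7]>>C[C:3]1=[CH:4]CC[CH:1]=[C:2]1C.[C-:8]#[O+:7]`. The step drawn here, read from left to right, is a cheletropic loss of carbon monoxide from a cyclic ketone to a diene. The left side is one molecule, a bridged bicyclic ketone. Its six-membered ring runs through C1, C2, C3, C4 and two methylene carbons, and C8 spans that ring as a one-carbon bridge between C1 and C4, which closes two five-membered rings as well. C8 carries O7 by a double bond. C2 and C3 share a double bond, and each bears a methyl group. C1 and C4 each bear one hydrogen. The right side has two molecules. One is a diene in a six-membered ring. C1-C2 rises to a double bond and C3-C4 rises to a double bond, while C2-C3 drops to a single bond between them. The other molecule is carbon monoxide, made up of C8 and O7, with a triple bond between them, a formal negative charge on C8 and a formal positive charge on O7. By reaction energy is meant the difference between the separate, relaxed molecules of the two sides; all energies are electronic energies in the gas phase; both levels are run on one set of geometries, from B3LYP-D3(BJ)/def2-SVP. This step's reaction energy is 12.9 kcal/mol at B3LYP-D3(BJ)/def2-SVP and 7.0 kcal/mol at B3LYP-D3(BJ)/def2-TZVP; that is a shift of -5.9 kcal/mol. For this class (454 counted steps), the same change of level shifts the reaction energy by -6.3 kcal/mol in the median, by -6.9 kcal/mol to -5.6 kcal/mol in eight of ten; this step, one of those counted, lies inside that span. For a further step in this class, take 6.3 kcal/mol off its reaction energy at B3LYP-D3(BJ)/def2-SVP to estimate the one at B3LYP-D3(BJ)/def2-TZVP, with a margin of 0.7 kcal/mol (how far that span reaches from its median); such a margin covers the move from one level to the other and says nothing of the error left at the second. Applied to this step, the rule turns 12.9 kcal/mol into 6.6 kcal/mol (less 6.3 kcal/mol), where B3LYP-D3(BJ)/def2-TZVP gives 7.0 kcal/mol; the difference, 0.4 kcal/mol, is inside the margin.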